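`CC[N+:2]([B-:8](F)(F)[CH2:9][CH:4]=[CH2:3])=[C:5](C)C`

C3-C5 forms and C9-B8 breaks in the reaction `CC[N+:2]([B-:8](F)(F)[CH2:9][CH:4]=[CH2:3])=[C:5](C)C>>CC[N:2]([B:8](F)F)[C:5](C)(C)[CH2:3][CH:4]=[CH2:9]`. The step drawn here, read from left to right, is a transfer of the allyl group from boron to the imine carbon within the adduct of an allylborane with an imine, over a ring of six, giving an aminoborane. The reactant `[CH2:3]=[CH:4][CH2:9][B-:8](F)(F)[N+:2](CC)=[C:5](C)C` is one molecule with a formal positive charge on N2 and a formal negative charge on B8, and these two atoms are directly bonded. B8 carries two fluorines and the allyl chain through C9; the chain runs from C9 by way of C4 to the terminal methylene C3, with its double bond between C4 and C3. N2 carries an ethyl group and is doubly bonded to C5, which carries two methyl groups. In the same step C4-C9 rises to a double bond, C3-C4 drops to a single bond and N2-C5 drops to a single bond. In the product `[CH2:9]=[CH:4][CH2:3][C:5](C)(C)[N:2](CC)[B:8](F)F` the allyl chain hangs from C5 by C3, and its other end, C9, is a terminal methylene. C5 is a quaternary carbon bearing two methyl groups, N2 and C3, and the boron, with its two fluorines, is three-coordinate on a neutral nitrogen, with no formal charge on either atom. Both barriers are electronic energies in the gas phase, counted from the reactant at its lowest located minimum, on geometries from B3LYP-D3(BJ)/def2-SVP. This step's numbers are for its boat transition state, which lies above the chair. +1.6 kcal/mol: by so much this step's barrier moves from B3LYP-D3(BJ)/def2-SVP, 20.7 kcal/mol, to B3LYP-D3(BJ)/def2-TZVP, 22.3 kcal/mol. The moves of 192 steps computed alike in its class have the median +1.4 kcal/mol; eight of ten of those steps lie between +1.0 kcal/mol and +1.9 kcal/mol: this step lies inside that span. For a next step computed alike expect the barrier at B3LYP-D3(BJ)/def2-TZVP within 0.5 kcal/mol of its barrier at B3LYP-D3(BJ)/def2-SVP plus the class's median: no fewer than eight of ten counted steps lay within the allowance. With nothing added this step's barriers at B3LYP-D3(BJ)/def2-SVP and at B3LYP-D3(BJ)/def2-TZVP lie 1.6 kcal/mol apart; counting the median in, the sum is 22.1 kcal/mol, the distance 0.2 kcal/mol: within the allowance. This step is itself among the 192 steps counted.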